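A: On seeing `C[C@H:4]1[O:8]O[C@:9]1(C)[OH:6]` beside `C[C@H:4]([OH:6])[C:9]1(C)O[O:8]1`, the forecaster thought of two oxygen atoms trading carbon partners across one carbon-carbon edge. The drawing says this much. The reactant is a four-membered ring holding two oxygen atoms, with a hydroxyl group and a methyl group on C9. In the product the hydroxyl oxygen O6 stands on C4, and O8 is bonded to C9 in a three-membered ring that also holds two oxygen atoms.

B: Which bonds does that ask for?

A: C9-O6 breaks and C4-O8 breaks. C4-O6 forms and C9-O8 forms. The carbon skeleton stays as drawn.

B: How did the forecaster get from there to a barrier?

A: The forecaster pictured both migrating oxygens bridging C4 and C9 at once. It reasoned that two strong carbon-oxygen bonds would be partly broken while the new ones were only partly made. The forecaster concluded that the cost should be close to that of cleaving a strong single bond, with only slight compensation expected from the developing bonds.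

B: And the place of the saddle point on the path?

A: The forecaster judged the product to be the less stable side and its small ring to be compact. It expected a late transition state, with the forming bonds already fairly short. The forecaster assumed that the substituents on C9 would let that carbon draw O8 in early, so it expected C9-O8 to be the shorter of the two forming bonds.

B: Then the geometry. What does the optimised saddle point show for the contact between C9 and O8?

A: The reacting atoms form a ring of four atoms there, and the structure has C9-O8 measuring 2.03 Å at the transition state. On this distance, the forecast of 1.85 Å for C9-O8 is 0.18 Å shorter than the calculated value.

B: What of the hydroxyl oxygen arriving at C4?

A: The same structure has C4-O6 measuring 1.84 Å. The forecast of 1.98 Å for C4-O6 is 0.14 Å longer than the calculated value and counts as a hit. But the guess that C9-O8 would be the shorter forming bond does not hold: it is the longer.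

B: The two breaking bonds were given no length in advance, but I want them for the picture.

A: Side by side, C4-O8 at the transition state, 2.36 Å, is longer than C9-O6, 1.68 Å. For reference, the starting ring has C4-O8 measuring 1.44 Å at the reactant end of the path.

B: Lengths alone do not tell me how far each bond has come. What do the bond orders say?

A: A word on terms: by bond order is meant the Wiberg bond order in the IAO basis, by charge the IAO charge, at B3LYP-D3(BJ)/def2-SVP. Among the breaking bonds, C4-O8 has made 80% of its change in bond order at the transition state, and C9-O6 has made 45% of its change in bond order. Among the forming bonds, C4-O6 has made 48% of its change in bond order, and C9-O8 has made 12% of its change in bond order.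

B: Does O8 carry anything while it hangs between the two carbons?

A: The calculation puts a charge of -0.24 e on O8 at the reactant end of the path and a charge of -0.50 e on O8 at the transition state.

B: And over all four bonds?

A: In the calculation, on average the four forming and breaking bonds stand at 46% of their change in bond order. As to where the saddle point sits, the blind forecast that the transition state would be late does not hold: the transition state is central.

B: Does the path break into separate events?

A: Along the path the bonds change in one stage.

B: Now the energies. What convention are we using?

A: For the energies, what follows is electronic energy at ωB97M-V/def2-TZVP on geometries from B3LYP-D3(BJ)/def2-SVP in the gas phase wherever nothing else is named, with each barrier counted from the minimum at the reactant end of the path. The two ends of the path are separated by a reaction energy of 1.3 kcal/mol in electronic energy between the minima at the two ends of the path at ωB97M-V/def2-TZVP//B3LYP-D3(BJ)/def2-SVP in the gas phase.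

B: How high is the climb?

A: The saddle point stands behind a 74.5 kcal/mol barrier in electronic energy above the minimum at the reactant end of the path at ωB97M-V/def2-TZVP//B3LYP-D3(BJ)/def2-SVP in the gas phase. Against that figure, the blind forecast of 58.0 kcal/mol for the barrier in electronic energy above the minimum at the reactant end of the path at ωB97M-V/def2-TZVP//B3LYP-D3(BJ)/def2-SVP in the gas phase lies 16.5 kcal/mol under the calculated value.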